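For the step `COC(=O)[N-:2][N+:8](C)=[CH2:9].CC(=O)O[CH:3]=[CH2:6]>>COC(=O)[N:2]1[N:8](C)[CH2:9][C@H:3](OC(C)=O)[CH2:6]1`, how high is the barrier at each level of theory, and what is the shift of each level against the one at which the structures were optimised?

Two bonds have to be made, C9-C3 and N2-C6. None has to be broken outright. C9-N8 drops to a single bond, and C3-C6 drops to a single bond. N2 carries the methyl ester group and N8 carries a methyl group, while C9 is a methylene end. C3 carries the acetoxy group and C6 is the methylene end of the alkene. The drawn product therefore holds a five-membered ring of N2, N8, C9, C3 and C6. As drawn, from left to right, this step is a 1,3-dipolar cycloaddition of an azomethine imine to an alkene.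

The saddle point has the exo shape. It and the minima on both sides were optimised at B3LYP-D3(BJ)/def2-SVP in gas phase, and every other level here is a single point on those structures. What barrier does each level give? What reaction energy? Which way does each shift go, and by how much?

What follows is electronic energy at B3LYP-D3(BJ)/def2-SVP in the gas phase, with each barrier counted from the separated molecules, wherever nothing else is named. The reference value is a barrier of 5.0 kcal/mol above the separated molecules, in electronic energy at B3LYP-D3(BJ)/def2-SVP in the gas phase. The first single point gives a barrier of 14.2 kcal/mol above the separated molecules, in electronic energy at B3LYP/def2-SVP//B3LYP-D3(BJ)/def2-SVP in the gas phase. Three further single points share one functional and differ in basis set. With the first of these basis sets, the calculation has a barrier of 6.5 kcal/mol above the separated molecules, in electronic energy at M06-2X/6-31G(d)//B3LYP-D3(BJ)/def2-SVP in the gas phase. The second brings a barrier of 8.2 kcal/mol above the separated molecules, in electronic energy at M06-2X/6-311+G(d,p)//B3LYP-D3(BJ)/def2-SVP in the gas phase. The third comes to a barrier of 10.4 kcal/mol above the separated molecules, in electronic energy at M06-2X/def2-TZVP//B3LYP-D3(BJ)/def2-SVP in the gas phase. The remaining single point, with another functional again, yields a barrier of 9.4 kcal/mol above the separated molecules, in electronic energy at ωB97M-V/def2-TZVP//B3LYP-D3(BJ)/def2-SVP in the gas phase.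

Now the reaction energies, in the same order. The level of the optimisation has a reaction energy of -47.1 kcal/mol between the separate, relaxed molecules of the two sides, in electronic energy at B3LYP-D3(BJ)/def2-SVP in the gas phase. The first single point gives a reaction energy of -39.4 kcal/mol between the separate, relaxed molecules of the two sides, in electronic energy at B3LYP/def2-SVP//B3LYP-D3(BJ)/def2-SVP in the gas phase. The three basis sets of the shared functional bring, in turn, a reaction energy of -53.5 kcal/mol between the separate, relaxed molecules of the two sides, in electronic energy at M06-2X/6-31G(d)//B3LYP-D3(BJ)/def2-SVP in the gas phase and a reaction energy of -49.4 kcal/mol between the separate, relaxed molecules of the two sides, in electronic energy at M06-2X/6-311+G(d,p)//B3LYP-D3(BJ)/def2-SVP in the gas phase. The third of them has a reaction energy of -46.5 kcal/mol between the separate, relaxed molecules of the two sides, in electronic energy at M06-2X/def2-TZVP//B3LYP-D3(BJ)/def2-SVP in the gas phase. The remaining single point comes to a reaction energy of -49.4 kcal/mol between the separate, relaxed molecules of the two sides, in electronic energy at ωB97M-V/def2-TZVP//B3LYP-D3(BJ)/def2-SVP in the gas phase.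

What remains is the shift of each barrier against the level of the optimisation. For the first single point, going from B3LYP-D3(BJ)/def2-SVP to B3LYP/def2-SVP//B3LYP-D3(BJ)/def2-SVP, in electronic energy in the gas phase, raises the barrier, counted from the separated molecules, by 9.2 kcal/mol. Turning to the shared functional, with its first basis set, going from B3LYP-D3(BJ)/def2-SVP to M06-2X/6-31G(d)//B3LYP-D3(BJ)/def2-SVP, in electronic energy in the gas phase, raises the barrier, counted from the separated molecules, by 1.5 kcal/mol. With the second basis set, going from B3LYP-D3(BJ)/def2-SVP to M06-2X/6-311+G(d,p)//B3LYP-D3(BJ)/def2-SVP, in electronic energy in the gas phase, raises the barrier, counted from the separated molecules, by 3.2 kcal/mol. With the third, going from B3LYP-D3(BJ)/def2-SVP to M06-2X/def2-TZVP//B3LYP-D3(BJ)/def2-SVP, in electronic energy in the gas phase, raises the barrier, counted from the separated molecules, by 5.4 kcal/mol. For the remaining single point, going from B3LYP-D3(BJ)/def2-SVP to ωB97M-V/def2-TZVP//B3LYP-D3(BJ)/def2-SVP, in electronic energy in the gas phase, raises the barrier, counted from the separated molecules, by 4.4 kcal/mol.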